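For the reaction `C[C:9]1=[CH:3][CH:8]=[C:2](C(F)(F)F)[CH2:7][CH2:6]1.[CH:1]#[CH:5]>>C[c:9]1[cH:3][cH:8][c:2](C(F)(F)F)[cH:7][cH:6]1.[CH2:1]=[CH2:5]`, how high is the barrier of the step, and what does that barrier say for a next step computed alike?

H7-C1 and H6-C5 have to be made, and H7-C7 and C6-H6 have to be broken. The step drawn here, read from left to right, is a transfer of two hydrogens from a cyclohexadiene to an alkyne, drawn as one step. The cyclohexadiene `C[C:9]1=[CH:3][CH:8]=[C:2](C(F)(F)F)[CH2:7][CH2:6]1` is a six-membered carbon ring with a double bond between C9 and C3 and another between C8 and C2, the two joined through the C3-C8 single bond. C9 bears a methyl group and C2 a trifluoromethyl group. C7 and C6 are neighbouring methylene carbons of the ring; H7 is one of the two hydrogens on C7, and H6 is one of the two on C6. The alkyne `[CH:1]#[CH:5]` is ethyne, with C1 and C5 joined by a triple bond and one hydrogen on each carbon. H7 passes to C1 and H6 passes to C5. What is new in `C[c:9]1[cH:3][cH:8][c:2](C(F)(F)F)[cH:7][cH:6]1` is the benzene ring, with its six ring bonds drawn alike and one hydrogen each on C7 and C6. What is new in `[CH2:1]=[CH2:5]` is the C1-C5 double bond of ethene, with two hydrogens on each of C1 and C5.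

On geometries from B3LYP-D3(BJ)/def2-SVP throughout: electronic energies in the gas phase, with barriers from the separated molecules. The barrier of this step: 32.8 kcal/mol at M06-2X/def2-TZVP; 33.2 kcal/mol at ωB97M-V/def2-TZVP; the move, +0.4 kcal/mol. The moves of 46 steps computed alike in its class have the median 0.0 kcal/mol; eight of ten of those steps lie between -0.4 kcal/mol and +0.6 kcal/mol: this step lies inside that span. In the median the class hardly moves, by 0.0 kcal/mol: what matters is the allowance; take what M06-2X/def2-TZVP gives for the barrier of a next step computed alike, add the class's median, and the result estimates the ωB97M-V/def2-TZVP barrier within an allowance of 0.6 kcal/mol: no fewer than eight of ten counted steps lay within the allowance. Left as they are, this step's two barriers are 0.4 kcal/mol apart; the sum with the median, 32.8 kcal/mol, is 0.4 kcal/mol off, within the allowance. This step is one of the 46 steps counted.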